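Start with what the forecaster could see: two structures, the bonds that change, the level and the medium. What could it not see? Any number from the calculation. Sit in the same seat for a moment and look at the step as drawn: `CO[C:4]1=[CH:1][C:6](=O)[C@@H:8]1C1CC1>>CO/[C:4]([CH:1]=[C:6]=O)=[CH:8]\C1CC1`.

The step drawn here, read from left to right, is an electrocyclic ring opening of a cyclobutenone to a vinylketene.

What can you read off the drawing? On the left stands a four-membered ring of C4, C1, C6 and C8. C4 carries the methoxy group and shares a double bond with C1. C6 is the carbonyl carbon. C8 is the saturated ring carbon, and it bears the cyclopropyl group. On the right the ring is open. C6-C8 breaks, and it is the only bond drawn as lost. C6-C1 rises to a double bond, so C6 now sits in the ketene with its oxygen. C4-C8 rises to a double bond too, and C1-C4 drops to a single bond. The methoxy group stays on C4, and the cyclopropyl group stays on C8.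

How high should such a step be? The forecaster reasoned that the substituents should all help. It expected the methoxy group on C4 to stabilise a somewhat polarized transition state. It thought the cyclopropyl group should stabilise radical or cationic character developing at C8. The forecaster assumed that the breaking bond should be weakened by its place next to the carbonyl. The forecaster judged that these groups would lower the barrier below that of the unsubstituted ring.

What should the transition state look like? The forecaster pictured a rather synchronous structure with C6-C8 stretched. It guessed a value for that distance as well. It concluded that the saddle point should stand central on the path.

Now you can open the calculation. Before any energy, fix the terms: unless something else is named, an energy here is an electronic energy at M06-2X/def2-TZVP on geometries from B3LYP-D3(BJ)/def2-SVP in the gas phase, and a barrier is counted from the minimum at the reactant end of the path. How high is the climb? The calculation arrives at a barrier in electronic energy above the minimum at the reactant end of the path at M06-2X/def2-TZVP//B3LYP-D3(BJ)/def2-SVP in the gas phase that comes to 25.7 kcal/mol. The blind forecast of 24.0 kcal/mol for the barrier in electronic energy above the minimum at the reactant end of the path at M06-2X/def2-TZVP//B3LYP-D3(BJ)/def2-SVP in the gas phase came out 1.7 kcal/mol too low, which counts as a hit. And the overall balance of the step? Next comes a reaction energy in electronic energy between the minima at the two ends of the path at M06-2X/def2-TZVP//B3LYP-D3(BJ)/def2-SVP in the gas phase that comes to 4.8 kcal/mol.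

What stands at the top of the climb? The structure there carries a single imaginary frequency of 434i cm-1. How many stages does the path have? Along the path the bonds change in one stage.

How far does C6-C8 stretch? The optimised structures show C6-C8 measuring 1.58 Å at the reactant end of the path and C6-C8 measuring 2.14 Å at the transition state. For that distance, the forecast of 2.15 Å for C6-C8 came out 0.01 Å too long, which counts as a hit.

A word on the terms for what comes next: by bond order is meant the Wiberg bond order in the IAO basis, by charge the IAO charge, at B3LYP-D3(BJ)/def2-SVP. Take the charges atom by atom. The calculation has a charge of 0.37 e on C6 at the reactant end of the path and a charge of 0.39 e on C6 at the transition state. The other end of the breaking bond shows a charge of -0.16 e on C8 at the reactant end of the path and a charge of -0.24 e on C8 at the transition state.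

Now look at all four bonds on the list. The saddle point has a C6-C8 bond order of 0.40, with a C6-C1 bond order of 1.38. Beside these stand a C4-C8 bond order of 1.27 and a C1-C4 bond order of 1.28. C6-C8 stands at 58% of its change in bond order.

And where on the path does the saddle point sit? The blind forecast that the transition state would be central holds: the saddle point is central.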